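The forecaster reasoned from the drawing `n1(cnc2c(N)ncnc12)[C@@H]1O[C@@H]([C@@H](O)[C@H]1O)C[N:2]1CCC21CNC2.[CH2:7](C=C)[Br:4]>>C=C[CH2:7][N@@+:2]1(C[C@H]2O[C@@H](n3cnc4c(N)ncnc43)[C@H](O)[C@@H]2O)CCC12CNC2.[Br-:4]` that two neutral partners would separate charge on forming a cation and a bromide anion. The drawing shows a substitution of halide by a tertiary amine. The substrate carries N2, the allyl bromide carries C7 and Br4, N2-C7 forms and C7-Br4 breaks. In the product N2 bears four carbon groups and a formal positive charge.

The forecaster argued that nothing around the partners would ease that charge, which should weigh on the barrier and stretch the bond to bromide. Several features were expected to work the other way. The vinyl group beside C7 should stabilise a partly cationic carbon at the saddle point. Bromide should be a good leaving group with a weak bond to carbon. The forecaster thought that the four-membered ring would expose the nitrogen lone pair, while the greater s character of that pair should make it somewhat less basic. The ribose hydroxyl groups and the polarisable adenine unit might also stabilise the growing dipole, but the forecaster judged that only part of this help would appear in the barrier. The forecaster concluded that these effects would balance to a single estimate for the barrier. The forecaster pictured the carbon-bromine bond stretched well beyond its normal length, and it expected the nitrogen-carbon bond to stand clearly longer than a finished bond.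

Both geometries and energies were obtained with OrbMol v2 (a neural network potential). For the height of the step, gas-phase electronic energy is meant, counted from the complex of both partners, where nothing else is named. The calculation comes to a barrier of 27.2 kcal/mol. The blind guess of 17.0 kcal/mol for the barrier came out 10.2 kcal/mol too low. The barrier comes from a single initial conformer.

Now the geometry of the saddle point and the state of its bonds. For how far each bond has changed, bond orders (Wiberg) and charges were taken from GFN2-xTB. The computed structure has N2-C7-Br4 at 160° at the saddle. The two changing bonds carry a bond order of 0.36 for N2-C7 at the transition state and a bond order of 0.42 for C7-Br4. Between the partners, the substrate has given up charge at the saddle point, and the allyl bromide has taken up charge at the saddle point.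

The bond to bromide comes next, with C7-Br4 measuring 1.96 Å at the start of the path and C7-Br4 at 2.59 Å in the transition state. The guess of 2.50 Å for C7-Br4 turned out 0.09 Å too short. The nitrogen side shows N2-C7 of length 1.52 Å at the product end of the path beside N2-C7 of length 1.98 Å in the transition state. The forecast of 2.05 Å for N2-C7 ended up 0.07 Å too long. The potential approximates ωB97M-V with def2-TZVPD.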